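`Clc1ccc([C:4]#[N+:7][S-:8])cc1.COC[C:6]#[CH:5]`

Take the labels C4, N7, S8, C5 and C6: which bonds among them have to be made, and which broken? Read it off the step as drawn: `Clc1ccc([C:4]#[N+:7][S-:8])cc1.COC[C:6]#[CH:5]>>COC[c:6]1[c:4](-c2ccc(Cl)cc2)[n:7][s:8][cH:5]1`. The step drawn here, read from left to right, is a 1,3-dipolar cycloaddition of a nitrile sulfide to an alkyne.

You make two bonds: C4-C6 forms, and S8-C5 forms. And what breaks? No bond breaks outright. C4-N7 is a triple bond on the left, C6-C5 is a triple bond on the left, and on the right each of them is a ring bond with its triple bond gone.

What are you starting from? One molecule is the nitrile sulfide: a para-chlorophenyl group on C4, then the chain C4, N7, S8, with a formal plus charge on N7 and a formal minus charge on S8. The other is the alkyne, and it is a methyl ether: C6 carries the methoxymethyl group, and C5, the terminal carbon, carries one hydrogen.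

And what do you end with? One neutral molecule, with no formal charges left. It holds a five-membered ring of one sulfur, one nitrogen and three carbons. Walk round it from S8: N7, C4, C6, C5, and back to S8. The two ring substituents stand on neighbouring carbons, C4 and C6, and the ring hydrogen stands on C5.

Both levels are run on one set of geometries, from B3LYP-D3(BJ)/def2-SVP; electronic energies in the gas phase are used throughout; a reaction energy is the difference between the separate, relaxed molecules of the two sides. The reaction energy of this step is -81.3 kcal/mol at M06-2X/def2-TZVP, -88.3 kcal/mol at ωB97M-V/def2-TZVP: the reaction energy shifts by -7.0 kcal/mol. For this class (396 counted steps), the median shift is -6.8 kcal/mol and eight of ten fall between -7.8 kcal/mol and -5.9 kcal/mol; this step, one of those counted, lies inside that span. Given a further step of the class, the estimate of the reaction energy at ωB97M-V/def2-TZVP is the value at M06-2X/def2-TZVP less 6.8 kcal/mol, usually to within 1.0 kcal/mol, as far as that span reaches from the median; what the margin covers is the shift's spread among the counted steps, not the error of either level. Worked on this step, -81.3 kcal/mol less 6.8 kcal/mol makes -88.1 kcal/mol, against -88.3 kcal/mol at ωB97M-V/def2-TZVP, 0.2 kcal/mol away, inside the margin.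

How often such an estimate holds was counted on some computed cases of the class; for further cases it may hold less often.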